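Notes to self on the hydroxyl and hydrogen transfer from a hemiaminal to an imine. What the forecaster could see: the two drawn reactants, the two drawn products, the list of bonds that change, and the method. What it could not see: any energy, any length, any bond order from the calculation itself.

The structures first. The whole step is `C[N:4]=[CH2:1].C[CH:9]([OH:3])[NH2:6]>>C[C-:9]=[NH2+:6].C[NH:4][CH2:1][OH:3]`. To fix names, partner A is `C[CH:9]([NH2:6])[OH:3]`, which bears O3, N6, H9 and C9, and partner B is `[CH2:1]=[N:4]C`, which bears C1 and N4. Reading off the drawing: C9 carries a methyl group, the hydrogen H9, the hydroxyl oxygen O3 and the amino nitrogen N6. The bond H9-N4 forms and the bond O3-C1 forms. On the other side C9-H9 breaks and C9-O3 breaks. The products are `CNCO` and `C[C-:9]=[NH2+:6]`, the second drawn with a formal negative charge on C9 and a formal positive charge on N6.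

Now the forecast. The forecaster reasoned that the fragment left behind, with its drawn charges, would lie high in energy. It reasoned, mistakenly, that the hydroxyl group would have to leave a saturated carbon with no well-placed push from a lone pair, when in fact the amino nitrogen N6 on that carbon can give just such a push. The forecaster thought that moving a heavy hydroxyl fragment between two carbons would force a long, awkward geometry. The barrier was therefore expected to sit somewhat above the reaction energy. With a product that high, the forecaster concluded that the transition state should look like the product. It expected H9 to be almost attached to N4 at the saddle point. The bond from O3 to C1 was expected to be still stretched but on its way.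

Then the calculation, geometry before energy. The reacting atoms form a ring of five atoms at the transition state. The saddle point shows lengths of 1.70 Å for H9-N4 and 1.57 Å for O3-C1 and 1.15 Å for C9-H9 and 2.29 Å for C9-O3 at the transition state. For reference, the ends of the path have H9-N4 measuring 1.03 Å at the product end of the path and O3-C1 measuring 1.44 Å. A word on definitions: the bond orders are of Wiberg's kind, in the IAO basis and the charges are IAO charges, at B3LYP-D3(BJ)/def2-SVP. On the oxygen side, C9-O3 stands at 82% of its change in bond order at the transition state, and O3-C1 stands at 80% of its change in bond order. On the hydrogen side, C9-H9 stands at 20% of its change in bond order, and H9-N4 stands at 20% of its change in bond order. As for the sequence, along the path C9-O3 changes before C9-H9, and along the path O3-C1 changes before H9-N4. Averaged over the set, the four forming and breaking bonds have made 50% of their change in bond order on average at the transition state. The vibrational analysis gives a single imaginary frequency of 273i cm-1, and of the stretching of the four forming and breaking bonds in the imaginary mode, C9-O3 makes up 54%.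

Energies next, with the convention stated once: unless something else is named, an energy here is an electronic energy at ωB97M-V/def2-TZVP on geometries from B3LYP-D3(BJ)/def2-SVP in the gas phase, and a barrier is counted from the separated molecules. The calculation gives a barrier of 56.8 kcal/mol in electronic energy above the separated molecules at ωB97M-V/def2-TZVP//B3LYP-D3(BJ)/def2-SVP in the gas phase. For the whole step it gives a reaction energy of 34.3 kcal/mol in electronic energy between the separate, relaxed molecules of the two sides at ωB97M-V/def2-TZVP//B3LYP-D3(BJ)/def2-SVP in the gas phase. Where the cost sits is shown by the split into partners: the 62.5 kcal/mol of electronic energy to distort partner A, the 22.6 kcal/mol of electronic energy to distort partner B and the electronic interaction energy of -35.6 kcal/mol between them add up to the barrier of 49.5 kcal/mol in electronic energy above the separated molecules at B3LYP-D3(BJ)/def2-SVP in the gas phase.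

The verdicts, item by item. On the barrier: the blind forecast of 68.0 kcal/mol for the barrier in electronic energy above the separated molecules at ωB97M-V/def2-TZVP//B3LYP-D3(BJ)/def2-SVP in the gas phase came out 11.2 kcal/mol too high. On the position of the saddle point: the blind forecast that the transition state would be late does not hold: the saddle point is central. On the bond to hydrogen: the blind forecast of 1.15 Å for H9-N4 at the transition state came out 0.55 Å too short. On the bond to oxygen: the forecast of 1.75 Å for O3-C1 came out 0.18 Å too long.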